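`F[C:5]([CH:1]=[CH2:3])=[CH2:9].CO/[CH:7]=[CH:4]/[N+](=O)[O-]`

The ring of atoms in which the bonds change has six members, C3, C1, C5, C9, C4 and C7, and the reaction that holds it is drawn as `F[C:5]([CH:1]=[CH2:3])=[CH2:9].CO/[CH:7]=[CH:4]/[N+](=O)[O-]>>CO[C@@H:7]1[CH2:3][CH:1]=[C:5](F)[CH2:9][C@H:4]1[N+](=O)[O-]`.

The step drawn here, read from left to right, is a Diels-Alder reaction.

Which molecules stand on the left? One is `[CH2:3]=[CH:1][C:5](=[CH2:9])F`, a chain of four carbons, C3, C1, C5 and C9, with its double bonds at C3-C1 and C5-C9. The other is `CO/[CH:7]=[CH:4]/[N+](=O)[O-]`, an alkene whose double bond is C7-C4, drawn with its two substituents trans.

What stands on the right? There is one molecule, `CO[C@@H]1CC=C(F)C[C@H]1[N+](=O)[O-]`, a carbon ring of six atoms with one double bond in the ring.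

Which bonds are new? Two bonds form, C3-C7 and C9-C4, and each joins an end of the chain to a carbon of the alkene.

Which bonds are gone? The three double bonds of the left side are lost as double bonds: C3-C1 drops to a single bond, C5-C9 drops to a single bond, and C7-C4 drops to a single bond. In the ring, C1-C5 rises to a double bond.

What sits at the reacting atoms? C5 carries the fluorine, C7 the methoxy group and C4 the nitro group. C3 and C9 are methylene ends on the right side of the arrow. C7 and C4 are stereocentres in the product, each with its configuration drawn. With the nitro group as the reference group, the transition state is exo.

Both reaction energies are differences between the separate, relaxed molecules of the two sides, product side less reactant side; the geometries, the harmonic frequencies and the energies all come from one level, B3LYP-D3(BJ)/def2-SVP in the gas phase; in this class two molecules become one; 298.15 K, every species an ideal gas at 1 atm.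

In electronic energy the reaction energy is -42.0 kcal/mol, in free energy -24.4 kcal/mol: this step's correction comes to +17.6 kcal/mol.

Two molecules end as one, so free motion has turned into vibration: the entropy term alone comes to +13.9 kcal/mol; the remaining +3.7 kcal/mol of the correction comes from zero-point energy and thermal enthalpy.

Taking every class together, over 22,021 computed steps in which two molecules become one, none larger than 28 non-hydrogen atoms, the median of the corrections is +18.1 kcal/mol and four in five fall between +16.1 kcal/mol and +19.7 kcal/mol; so a step of no known class is estimated by its electronic reaction energy plus 18.1 kcal/mol, with 2.0 kcal/mol as the margin. That count is mostly of cycloadditions, though, and a whole class of any kind can lie outside its margin, often at about 15 kcal/mol.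

Among 4,078 counted steps of this class the median correction is +18.9 kcal/mol; +17.3 kcal/mol to +19.7 kcal/mol holds four in five; this step's own correction lies inside that range.

On a further step of the class the estimate of the reaction energy in free energy is its electronic reaction energy plus 18.9 kcal/mol, give or take 1.6 kcal/mol, that range's farthest reach from its median; the two margins come from how far the corrections scatter; the error of the level itself is in neither.

For this step the coarser estimate is -23.9 kcal/mol, the computed value -24.4 kcal/mol: 0.5 kcal/mol away, inside the coarser rule's margin of 2.0 kcal/mol.

By the class's median, -42.0 kcal/mol plus 18.9 kcal/mol, the estimate for this step is -23.1 kcal/mol: a gap of 1.3 kcal/mol to the computed -24.4 kcal/mol, inside the class's margin of 1.6 kcal/mol; here the coarser rule comes nearer.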